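Notes to self on this one step. Reactant end of the path: two separate molecules, the nitrone `C/[N+:2]([O-:6])=[CH:7]/c1ccccc1F` and the alkene `C/[CH:9]=[CH:1]\C=O`. On the nitrone, N2 carries the formal plus charge and a methyl group, O6 carries the formal minus charge, and C7, double-bonded to N2, carries the fluorophenyl ring. On the alkene, C9 carries a methyl group, C1 carries the formyl group, and the double bond joins C9 to C1.

Here is the whole step as drawn: `C/[N+:2]([O-:6])=[CH:7]/c1ccccc1F.C/[CH:9]=[CH:1]\C=O>>C[N:2]1[O:6][C@@H:1](C=O)[C@@H:9](C)[C@H:7]1c1ccccc1F`. The step drawn here, read from left to right, is a 1,3-dipolar cycloaddition of a nitrone to an alkene.

Comparing the two sides atom by atom, C7 is joined to C9 and O6 to C1, so a ring closes through N2. Two bonds form, C7-C9 and O6-C1. C7-N2 drops to a single bond, and C9-C1 drops to a single bond. The drawn product has a five-membered ring. Around it, the formyl group stays on C1, the methyl groups stay on C9 and N2, and the fluorophenyl ring stays on C7. The transition state in the calculation is exo, with formyl as the reference group, and s-cis at the carbonyl group on C1.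

Energies come in next. The setting, unless another is named: electronic energy, B3LYP-D3(BJ)/def2-SVP, the gas phase, with a barrier measured from the complex of the two partners. Bookkeeping: charges are IAO charges and bond orders are Wiberg bond orders in the IAO basis.

Where does the transition state lie? The transition state lies at 49% of the stretch of the path in which the bonds change. At the saddle point itself, the atoms to look at are C7 with C9 and O6 with C1: at 49% of the stretch of the path in which the bonds change, the electronic energy at B3LYP-D3(BJ)/def2-SVP in the gas phase is 19.0 kcal/mol above the complex of the two partners, with C7-C9 at 2.01 Å (bond order 0.51), O6-C1 at 2.15 Å (0.34).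

How high is the barrier? The climb comes out as a 19.0 kcal/mol barrier at B3LYP-D3(BJ)/def2-SVP in the gas phase, in electronic energy, above the complex of the two partners. Right beside it stands a 22.0 kcal/mol barrier at ωB97M-V/def2-TZVP//B3LYP-D3(BJ)/def2-SVP in the gas phase, in electronic energy, above the complex of the two partners.

How far have the bond changes come at the transition state? Judged by how far the bond changes have come at the transition state, 44% on average (under 40% early, over 60% late), the transition state is central; the per cent of the stretch says where it lies on the way, which is another measure. The path has a single stage.

Past the saddle point, C7-C9 and O6-C1 are the bonds to read again: at 97% of the stretch of the path in which the bonds change, the electronic energy at B3LYP-D3(BJ)/def2-SVP in the gas phase is 1.5 kcal/mol below the complex of the two partners, with C7-C9 at 1.59 Å (bond order 0.92), O6-C1 at 1.59 Å (0.85). The point at 97% of that stretch is not the path's end: its energy stands 9.2 kcal/mol above the minimum at the product end of the path. The step has a reaction energy of -10.7 kcal/mol at B3LYP-D3(BJ)/def2-SVP in the gas phase, in electronic energy, between the minima at the two ends of the path. B3LYP-D3(BJ)/def2-SVP puts this step's reaction energy too high: on the same geometries ωB97M-V/def2-TZVP gives -20.8 kcal/mol.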